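`C[CH:8]=[CH2:2].C#C[C:5]1([OH:4])N[CH2:9]1`

The ring in which the bonds change has six atoms at the saddle point: H4, O4, C5, C9, C8 and C2. Within it, O4-H4 breaks and C2-H4 forms, while C9-C5 breaks and C8-C9 forms.

What do the two molecules bring to this ring? The alkene `[CH2:2]=[CH:8]C` brings C8 and C2, joined by a double bond. The other molecule, `C#C[C:5]1([OH:4])[CH2:9]N1`, brings the remaining four atoms. Its C5 carries the hydroxyl group, made up of O4 and H4, as well as an ethynyl group. C5 and C9 are also both members of a three-membered ring closed by nitrogen. In the product `C#C[C:5](=[O:4])N[CH2:9][CH:8](C)[CH3:2]` that ring is open, C5-O4 rises to a double bond, and C8-C2 drops to a single bond.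

Where do the structures come from? The saddle point and the minima on both sides were optimised at B3LYP-D3(BJ)/def2-SVP, and each further level is a single point on those geometries.

How high is the barrier at the level of the geometry? Here barriers are counted from the separated molecules; unless something else is named they are given in electronic energy, in the gas phase, at B3LYP-D3(BJ)/def2-SVP. For this step the calculation gives a barrier of 35.9 kcal/mol in electronic energy above the separated molecules at B3LYP-D3(BJ)/def2-SVP in the gas phase.

What does M06-2X/def2-TZVP give on those geometries, and how large is its shift? Single points on those geometries yield a barrier of 46.7 kcal/mol in electronic energy above the separated molecules at M06-2X/def2-TZVP//B3LYP-D3(BJ)/def2-SVP in the gas phase. Set against B3LYP-D3(BJ)/def2-SVP, M06-2X/def2-TZVP//B3LYP-D3(BJ)/def2-SVP raises the barrier, counted from the separated molecules, by 10.8 kcal/mol, both in electronic energy in the gas phase.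

And ωB97M-V/def2-TZVP, on those geometries again? Single points on the same geometries yield a barrier of 46.1 kcal/mol in electronic energy above the separated molecules at ωB97M-V/def2-TZVP//B3LYP-D3(BJ)/def2-SVP in the gas phase. Set against B3LYP-D3(BJ)/def2-SVP, ωB97M-V/def2-TZVP//B3LYP-D3(BJ)/def2-SVP raises the barrier, counted from the separated molecules, by 10.2 kcal/mol, both in electronic energy in the gas phase.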